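`Cl[C:1]#[N+:9][N-:4]c1ccccc1.Fc1cc(F)cc([C:2]#[N:5])c1`

Bonds to make: C1-N5 and N4-C2, as drawn in `Cl[C:1]#[N+:9][N-:4]c1ccccc1.Fc1cc(F)cc([C:2]#[N:5])c1>>Fc1cc(F)cc(-[c:2]2[n:4](-c3ccccc3)[n:9][c:1](Cl)[n:5]2)c1`. The step drawn here, read from left to right, is a 1,3-dipolar cycloaddition of a nitrile imine to a cyano group.

Left side, first molecule: the nitrile imine `Cl[C:1]#[N+:9][N-:4]c1ccccc1`, built on a chain of three atoms, C1, N9 and N4. C1 carries a chlorine and is triple-bonded to N9. N9 carries the formal plus charge and has a single bond to N4. N4 carries the formal minus charge and a phenyl ring.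

Left side, second molecule: `[N:5]#[C:2]c1cc(F)cc(F)c1`, a benzene ring with two fluorines, both meta to the cyano group. The carbon of that group is C2, and C2 is the atom attached to the fluorinated ring. Its nitrogen is N5, the bare end of the group.

Right side, one molecule: `Fc1cc(F)cc(-[c:2]2[n:5][c:1](Cl)[n:9][n:4]2-c2ccccc2)c1`, with no formal charge anywhere. Its new feature is a five-membered ring of three nitrogens and two carbons. Walking that ring: C2 is joined to N4, N4 to N9, N9 to C1, C1 to N5, and N5 back to C2.

Note the pairing: the chlorine-bearing carbon of the nitrile imine takes the cyano nitrogen, and the phenyl-bearing nitrogen takes the cyano carbon. The phenyl ring on N4 and the fluorinated ring on C2 therefore stand on neighbouring ring atoms.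

Gone on the product side are the two triple bonds: the atoms of C1-N9 and of N5-C2 remain joined, now by ring bonds. N9 and N5 carry no substituent.

The comparison is of electronic energies in the gas phase; a reaction energy is the difference between the separate, relaxed molecules of the two sides; both levels are run on one set of geometries, from B3LYP-D3(BJ)/def2-SVP. For this step the calculation gives a reaction energy of -85.1 kcal/mol at M06-2X/def2-TZVP and of -89.3 kcal/mol at ωB97M-V/def2-TZVP; the shift is -4.2 kcal/mol. Among the 76 steps counted for this class, the shift has a median of -2.8 kcal/mol, eight of ten from -3.8 kcal/mol to -1.9 kcal/mol; this step, one of those counted, lies under that span. For a further step of this class, take 2.8 kcal/mol off its reaction energy at M06-2X/def2-TZVP to estimate the one at ωB97M-V/def2-TZVP, give or take 1.0 kcal/mol (how far that span reaches from its median); what the margin covers is the shift's spread among the counted steps, not the error of either level. This step by the rule: -85.1 kcal/mol less 2.8 kcal/mol comes to -87.9 kcal/mol, where ωB97M-V/def2-TZVP gives -89.3 kcal/mol, 1.4 kcal/mol away, outside the margin; the rule aside, 4.2 kcal/mol separates the value at M06-2X/def2-TZVP from the value at ωB97M-V/def2-TZVP.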